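What exactly changes, atom by atom, between the two sides of this step?

Let us begin with what surrounds the reacting atoms in `C[C@@H](Oc1ccccc1)[CH:6]=[O+:1][BH3-:3]`. C6 carries one hydrogen and is bonded to a stereocentre that bears a methyl group, a phenoxy group and a hydrogen. O1 is double-bonded to C6 and also bonded to B3, and B3 carries three hydrogens, H3 among them. On the other side stands `C[C@@H](Oc1ccccc1)[CH2:6][O:1][BH2:3]`. The step drawn here, read from left to right, is a hydride shift from boron to carbon in the Lewis adduct of a borane and a carbonyl compound.

Now take each side as a molecule. The left one is an aldehyde whose carbonyl oxygen is bonded to a borane, and it carries two formal charges: plus on O1 and minus on B3. The right one is an alkoxyborane, with no formal charge on any atom. Its C6 is a methylene carbon between the stereocentre and O1, and its B3 holds two hydrogens and O1. The new bond on the product side is H3-C6. The bond that is gone is B3-H3, as H3 passes from B3 to C6. C6-O1 drops to a single bond, and both formal charges are gone from the drawing.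

Reaction energies are differences between the reactant and the product, each at its lowest located minimum; one set of geometries, optimised at B3LYP-D3(BJ)/def2-SVP, serves both levels; the energies are electronic, in the gas phase. This step's reaction energy reads -42.3 kcal/mol at M06-2X/def2-TZVP and -40.0 kcal/mol at ωB97M-V/def2-TZVP: a shift of +2.3 kcal/mol. In this class, with 253 steps counted, the median shift is +2.2 kcal/mol and eight of ten fall between +1.8 kcal/mol and +2.6 kcal/mol; among those counted, this step lies inside that span. With a further step of this class in hand, the estimate of the reaction energy at ωB97M-V/def2-TZVP is the value at M06-2X/def2-TZVP plus 2.2 kcal/mol, with a margin of 0.4 kcal/mol, as far as that span reaches from the median; what the margin covers is the shift's spread among the counted steps, not the error of either level. For this step the rule yields -42.3 kcal/mol plus 2.2 kcal/mol, that is -40.1 kcal/mol; at ωB97M-V/def2-TZVP the calculation gives -40.0 kcal/mol; the difference, 0.1 kcal/mol, is inside the margin.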